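`COC(=O)[CH:4]=[N+:9]=[N-:2].CC(=O)[C:1]#[CH:3]`

Which bonds have to be made between C4, C3, C1 and N2 in `COC(=O)[CH:4]=[N+:9]=[N-:2].CC(=O)[C:1]#[CH:3]>>COC(=O)[C@@H:4]1[N:9]=[N:2][C:1](C(C)=O)=[CH:3]1`? As drawn, from left to right, this step is a 1,3-dipolar cycloaddition of a diazo compound to an alkyne. What is the first molecule on the left? It is methyl diazoacetate, `COC(=O)[CH:4]=[N+:9]=[N-:2]`: C4 carries one hydrogen and the methyl ester group and is double-bonded to N9, N9 carries the formal plus charge, and the terminal N2 carries the formal minus charge. And the second? It is a terminal alkyne, `[CH:3]#[C:1]C(C)=O`, with a hydrogen on C3 and an acetyl group on C1, the two carbons joined by a triple bond. On the right you have `COC(=O)[C@H:4]1[CH:3]=[C:1](C(C)=O)[N:2]=[N:9]1`, a neutral ring of five atoms: C4, N9, N2, C1, C3. Which bonds are new there? You can name two, C4-C3 and N2-C1, and they link the ends of the diazo unit to the ends of the alkyne. Is anything gone altogether? No atom leaves, but C4-N9 drops to a single bond, and C3-C1, triple on the left, is a double bond on the right. What sits at the reacting atoms now? C4 has four different neighbours, namely hydrogen, the ester carbon, N9 and C3, and it is a stereocentre as drawn. Electronic energies in the gas phase are used throughout; the geometries come from B3LYP-D3(BJ)/def2-SVP and stay the same at both levels; reaction energies are differences between the separate, relaxed molecules of the two sides. From B3LYP-D3(BJ)/def2-SVP to ωB97M-V/def2-TZVP this step's reaction energy goes from -49.0 kcal/mol to -51.1 kcal/mol: the reaction energy shifts by -2.1 kcal/mol. For this class (479 counted steps), shifts run from -4.2 kcal/mol to -0.6 kcal/mol in eight cases of ten, with a median of -2.4 kcal/mol; among those counted, this step lies inside that span. With a further step of this class in hand, take 2.4 kcal/mol off the value at B3LYP-D3(BJ)/def2-SVP, and the result estimates its reaction energy at ωB97M-V/def2-TZVP, give or take 1.8 kcal/mol, that span's farthest reach from its median; what the margin covers is the shift's spread among the counted steps, not the error of either level. On this step: -49.0 kcal/mol less 2.4 kcal/mol gives -51.4 kcal/mol; the calculation at ωB97M-V/def2-TZVP has -51.1 kcal/mol, 0.3 kcal/mol away, inside the margin.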